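Exam question: in the step `C[Se@:1](=[O:4])[CH2:6][CH:5]1CCCC1>>C[Se:1][OH:4].C1CC[C:5](=[CH2:6])C1`, is it the selenium atom of the selenium-oxygen group whose charge changes most toward the negative side on the way to the transition state?

Answer. The reactant `C[Se@:1](=[O:4])[CH2:6][CH:5]1CCCC1` has a methyl group, an oxygen atom and a methylene group on selenium, and the methylene group hangs on a cyclopentane ring. The products are `C[Se:1][OH:4]` and `C1CC[C:5](=[CH2:6])C1`. H5-O4 forms, H5-C5 breaks and C6-Se1 breaks, within a ring of five reacting atoms. In the calculation, where the path ends, the product molecules lie side by side in one complex.

In e, and in the order reactant end of the path, transition state, product end, the named atoms bear these IAO charges, at B3LYP-D3(BJ)/def2-SVP: H5 0.13, 0.22, 0.34; C5 -0.09, -0.14, 0.03; C6 -0.39, -0.27, -0.33; Se1 1.07, 0.72, 0.38; O4 -0.88, -0.72, -0.67.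

Se1 is the selenium atom, bonded as drawn to the methyl carbon, to the oxygen atom and to the methylene carbon, and the largest shift toward negative charge among the named atoms on the way to the transition state is Se1's: 0.35 e. O4 is the oxygen atom drawn with a double bond to selenium, the atom to which the ring hydrogen H5 becomes bonded, and the largest shift toward positive charge among the named atoms on the way to the transition state is O4's: 0.16 e. By the transition state about half of the shift in charge on the named atoms has taken place.

The Wiberg bond orders (IAO basis, at B3LYP-D3(BJ)/def2-SVP) of the bonds that change, again at the reactant end of the path, the transition state and the product end: H5-O4 0.01, 0.38, 0.82; H5-C5 0.92, 0.50, 0.03; C6-Se1 0.83, 0.47, 0.00; C5-C6 1.02, 1.32, 1.89; Se1-O4 1.21, 1.10, 0.91.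

A synchronicity of 1 would mean that the bonds that form or break (H5-O4, H5-C5 and C6-Se1) have all gone through the same share of their change in bond order at the transition state; it is 0.99, and the bonds that only change their order are not counted in it. The Wiberg orders of an atom's own changing bonds, summed at the reactant end of the path, then at the transition state, then at the product end: Se1 (C6-Se1 and Se1-O4): 2.04, 1.57, 0.91, with a value at the transition state that is neither its lowest nor its highest by as much as 0.10; O4 (H5-O4 and Se1-O4): 1.22, 1.48, 1.73, with a value at the transition state that is neither its lowest nor its highest by as much as 0.10.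

For the passage of H5 from the ring carbon to the oxygen atom with release of the exocyclic alkene, the computed path has a barrier of 26.6 kcal/mol in electronic energy above the reactant at its lowest located minimum at ωB97M-V/def2-TZVP//B3LYP-D3(BJ)/def2-SVP in the gas phase.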